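`COC(OC)[C:2]1=[CH:8][CH2:1]C[CH2:3]1`

Start with what you can read off the drawing. The ring has five members. Going round it you meet C2, C8, C1, an unlabelled methylene carbon and C3. C2 carries a side carbon with two methoxy groups on it, the acetal group, and C2 is joined by a double bond to C8, which holds one hydrogen. C1 sits next to C8 and holds H1 along with a second hydrogen. C3 sits next to C2 and holds H3 along with a second hydrogen. The unlabelled methylene carbon links C1 to C3, so H3 and H1 start out on two different carbons.

Here is the step as drawn: `COC(OC)[C:2]1=[CH:8][CH2:1]C[CH2:3]1>>COC(OC)[C:2]1=[CH:3]C[CH:1]=[CH:8]1.[H][H]`.

The step drawn here, read from left to right, is a loss of dihydrogen from a five-membered ring (a 1,4-elimination across the ring).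

What has to change? Compare the two sides and you can list it. H1-C1 and C3-H3 break, and H1-H3 forms. C8-C2 drops to a single bond, while C1-C8 rises to a double bond and C2-C3 rises to a double bond as well. On the right, the two double bonds of the ring are joined through C8-C2, which makes a conjugated diene. C1 and C3 each keep one hydrogen, and C8 keeps its own. No bond inside the acetal group changes.

What would you predict from these structures alone? The forecaster reasoned that two strong carbon-hydrogen bonds would have to stretch a long way before the new bond between the hydrogens gave much back. It thought the ring would gain only the conjugation of a diene. It argued that the group on C2 would do little to the electron flow at C1 and C3. The forecaster concluded that the barrier would have to pay for all of this, and it guessed a figure.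

What about the timing? The forecaster reasoned that H1-C1 and C3-H3 would change in step since both sat symmetrically about the shifting double bond. It assumed that the substituent would disturb them only slightly. The transition state should sit near the middle of the path. The whole change should run as one stage through a single saddle.

Now to the calculation, and its terms come before anything else. Barriers are counted from the minimum at the reactant end of the path; unless something else is named they are given in electronic energy, in the gas phase, at B3LYP-D3(BJ)/def2-SVP. Bond orders are Wiberg bond orders in the IAO basis and charges are IAO charges.

Fix your eye on H3 and H1 and the three bonds that involve them. Where do these atoms stand at the first point worth a look?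

At 6% of the stretch of the path in which the bonds change the electronic energy at B3LYP-D3(BJ)/def2-SVP in the gas phase is 29.3 kcal/mol above the minimum at the reactant end of the path, with H1-H3 at 1.54 Å (bond order 0.05), H1-C1 at 1.21 Å (0.85), C3-H3 at 1.21 Å (0.85).

Next, where is the top of the climb? The transition state lies at 41% of the stretch of the path in which the bonds change. And how high is it? The calculation gives a barrier of 60.9 kcal/mol in electronic energy above the minimum at the reactant end of the path at B3LYP-D3(BJ)/def2-SVP in the gas phase. Beside it stands a barrier of 64.7 kcal/mol in electronic energy above the minimum at the reactant end of the path at ωB97M-V/def2-TZVP//B3LYP-D3(BJ)/def2-SVP in the gas phase. On the height alone, the blind forecast of 62.0 kcal/mol for the barrier in electronic energy above the minimum at the reactant end of the path at B3LYP-D3(BJ)/def2-SVP in the gas phase was 1.1 kcal/mol too high, which counts as a hit. The blind forecast that the transition state would be central holds: judged by how far the bond changes have come, the transition state is central.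

Now put the two breaking bonds side by side. Do H1-C1 and C3-H3 part one after the other? Along the path H1-C1 and C3-H3 change together. Read the pair at the saddle too: at the transition state, H1-C1 and C3-H3 are about equally far along. H1-C1 is half changed at 36% of the stretch of the path in which the bonds change, and C3-H3 is half changed at 37% of that stretch. Turning to the sequence of the bond changes, the blind forecast that the two bonds would change together along the path is left without a verdict here.

Go past the top and look at the same three bonds once more, this time with your attention on the new bond between the two hydrogens.

At 50% of the stretch of the path in which the bonds change the electronic energy at B3LYP-D3(BJ)/def2-SVP in the gas phase is 59.8 kcal/mol above the minimum at the reactant end of the path, with H1-H3 at 0.91 Å (bond order 0.63), H1-C1 at 1.67 Å (0.28), C3-H3 at 1.67 Å (0.28). At 50% of that stretch the path is not yet at its end: the energy there lies 27.5 kcal/mol above the minimum at the product end of the path. The step as drawn has a reaction energy in electronic energy between the minima at the two ends of the path at B3LYP-D3(BJ)/def2-SVP in the gas phase that comes to 32.3 kcal/mol.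

How many stages does the path run through? The blind forecast that the path would run in one stage holds: the path has a single stage.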